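`C=C[N:5]=[N+:9]=[N-:7].CCOC(=O)C[C:3]#[CH:4]>>C=C[n:5]1[n:9][n:7][cH:4][c:3]1CC(=O)OCC`

`C[N:5]=[N+:9]=[N-:7].CCOC(=O)C[C:3]#[CH:4]>>CCOC(=O)C[c:3]1[n:5](C)[n:9][n:7][cH:4]1`

Taken from left to right as drawn, each of the two reactions is a 1,3-dipolar cycloaddition of an azide to an alkyne.

Same in both reactions: the left-hand side has the alkyne, with the triple bond between C3 and C4, a hydrogen on C4, and on C3 a methylene that leads to the ethyl ester. Its partner is an azide, a chain of three nitrogens running N5, N9, N7. In the vinyl member a vinyl group hangs on N5 of that chain; in the methyl member a methyl group does. The right-hand side of each member is one molecule, built on a five-membered ring of three nitrogens and two carbons. New on that side, for both members: N5-C3 forms and N7-C4 forms, which closes the ring N5, N9, N7, C4, C3. Gone on that side: the triple bond between C3 and C4 and the cumulated double bonds of the azide chain; C3 and C4 remain neighbours, as do N9 and N7, now joined by ring bonds. The one changed group is the substituent on N5, vinyl against methyl. On the left it sits on the end of the azide chain, on an atom that takes a new bond. On the right it sits on ring atom N5, directly bonded to C3.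

Reactants and products keep the structures optimised at B3LYP-D3(BJ)/def2-SVP, at whichever level their energy is computed; both reaction energies are defined alike: the difference between the separate, relaxed molecules of the two sides, with the left-hand side subtracted; only the level changes; the reaction energies stay electronic and in the gas phase; a difference of 1.0 kcal/mol or less is too close to call; above that, the lower reaction energy is the more negative or less positive one.

The reaction energies at M06-2X/def2-TZVP are -70.0 kcal/mol (the vinyl member) and -74.0 kcal/mol (the methyl member): a difference of 4.0 kcal/mol, and the methyl member lies lower.

The vinyl member has a reaction energy of -73.6 kcal/mol at ωB97M-V/def2-TZVP, the methyl member one of -77.4 kcal/mol; the methyl member's reaction energy is the lower of the two, by 3.8 kcal/mol.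

Run the methyl member's reaction forwards and the vinyl member's backwards, on paper: the energy of that exchange is the methyl member's reaction energy less the vinyl member's.

The step from M06-2X/def2-TZVP to ωB97M-V/def2-TZVP changes the reaction energy of the vinyl member by -3.6 kcal/mol and that of the methyl member by -3.4 kcal/mol; the difference reads -4.0 kcal/mol at M06-2X/def2-TZVP and -3.8 kcal/mol at ωB97M-V/def2-TZVP and so changes by 0.2 kcal/mol.

From 504 reactions of this class 697 pairs were formed and counted: by size, reaction energies shift by 3.5 kcal/mol in the median and differences change by 0.2 kcal/mol; eight in ten differences change by no more than 0.4 kcal/mol; ranking is possible at M06-2X/def2-TZVP for 469 pairs: at ωB97M-V/def2-TZVP the ranking comes out the same in 432, opposite in none, too close to call in 37; this pair is one of the pairs counted for the class.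

For one more pair from the class, the difference at M06-2X/def2-TZVP serves as the estimate at ωB97M-V/def2-TZVP, to within 0.4 kcal/mol eight times out of ten; the lower member stays the lower in 432 of 469 pairs that can be ranked; for a single reaction energy the median shift is 3.5 kcal/mol: at least twice a difference's 0.2 kcal/mol; the counts compare one setting with the other and give no verdict on either level.

This pair's own difference changes by 0.2 kcal/mol between the two settings, within the rule's 0.4 kcal/mol; and the methyl member keeps the lower reaction energy from M06-2X/def2-TZVP to ωB97M-V/def2-TZVP.

How often such an estimate holds was counted on some computed cases of the class; for further cases it may hold less often.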